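What sits on and beside the reacting atoms can be read off the drawing: `Fc1ccccc1[C:1]#[N+:9][S-:2].c1csc([C:8]#[CH:6])c1>>Fc1ccccc1-[c:1]1[n:9][s:2][c:8](-c2cccs2)[cH:6]1`.

The step drawn here, read from left to right, is a 1,3-dipolar cycloaddition of a nitrile sulfide to an alkyne.

Which atoms does each molecule bring? The nitrile sulfide `Fc1ccccc1[C:1]#[N+:9][S-:2]` brings a chain of three atoms: C1, N9 and S2. C1 is joined to N9 by a triple bond, N9 carries the formal positive charge, and S2, at the end of the chain, carries the formal negative charge. The alkyne `[CH:6]#[C:8]c1cccs1` brings two atoms, C6 and C8, joined by a triple bond.

What stands on these atoms? C1 bears a benzene ring, and that ring has a fluorine ortho to its link with C1. N9 and S2 bear no further group. C8 bears a thiophene ring, attached through the ring carbon next to the thiophene sulfur. C6 is the terminal carbon of the alkyne and bears one hydrogen.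

Which bonds form? Two, one at each end of the chain. C1-C6 forms between the carbon with the fluorophenyl group and the carbon with the hydrogen. S2-C8 forms between the sulfur and the carbon with the thiophene ring.

What becomes of the triple bonds? C1-N9 and C6-C8 each drop in order, and both stay as bonds of the new ring.

What is new in the product `Fc1ccccc1-[c:1]1[cH:6][c:8](-c2cccs2)[s:2][n:9]1`? It has a five-membered ring of three carbons, one nitrogen and one sulfur, and it carries no formal charges. C1 and C8 now stand in that ring with their aryl groups as substituents, and S2 now bears C8.

In this class two molecules meet at the saddle point; level, geometries and harmonic frequencies: B3LYP-D3(BJ)/def2-SVP, gas phase; both barriers count from the separated molecules. Zero-point energy is what a molecule's vibrations keep at absolute zero; a barrier takes in its change from starting point to saddle point. The barrier goes from 7.1 kcal/mol in electronic energy to 7.3 kcal/mol with zero-point energy: by +0.2 kcal/mol. 337 reactions counted for the class: a median correction of +0.5 kcal/mol, four in five between +0.3 kcal/mol and +0.8 kcal/mol. Adding 0.5 kcal/mol to the electronic barrier of each of these reactions gave the one with zero-point energy to within 0.3 kcal/mol in at least four cases in five: the margin to keep. Here: 7.6 kcal/mol by the sum, 7.3 kcal/mol by the calculation: 0.3 kcal/mol apart, inside the margin.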